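The bonds to make and break can be read off `[H]/N=[CH:4]\[CH:9](O)[C:2](C)=[O:7]>>[H]/N=[CH:4]\[O:7]/[C:2](C)=[CH:9]/O`: C4-O7 forms and C4-C9 breaks. Its class: steps of two public data sets, computed anew, in which bonds between the same elements form, break and change their order in the same pattern.

The reactant is an open chain of four carbons, with no ring and no formal charge. At one end stands C4, an imine carbon. It carries one hydrogen, a double bond to a nitrogen that bears its own hydrogen, and a single bond to C9. C9 is the carbon next to the ketone. It carries a hydroxyl group and one hydrogen, and it is joined to C2. C2 is the ketone carbon, with the methyl group at the far end of the chain and a double bond to O7. The whole molecule is a hydroxy ketone with an imine group on the carbon that holds the hydroxyl.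

The imine carbon C4 has to change partners, from C9 to the ketone oxygen O7, and it takes its hydrogen and its nitrogen along. At the saddle point the reacting atoms C4, O7, C2 and C9 form a ring of four atoms.

The product is again an open chain, with no formal charge. O7 now links C4 and C2. C2-O7 drops to a single bond. C2-C9 rises to a double bond, which bears O7 and the methyl group on C2, and the hydroxyl group and one hydrogen on C9.

The geometries come from B3LYP-D3(BJ)/def2-SVP; the barriers, electronic energies in the gas phase, count from the minimum at the reactant end of the path. At B3LYP/def2-SVP this step's barrier is 61.9 kcal/mol, at B3LYP-D3(BJ)/def2-SVP 62.3 kcal/mol: a move by +0.4 kcal/mol. Among the 241 steps of its class computed alike the median move is +0.3 kcal/mol; between -0.4 kcal/mol and +0.7 kcal/mol lie eight of ten: this step lies inside that span. Between B3LYP/def2-SVP and B3LYP-D3(BJ)/def2-SVP the class's median move is small, +0.3 kcal/mol: on a next step of this class computed alike it is the allowance that counts: 0.7 kcal/mol around the barrier at B3LYP/def2-SVP with the median added, as in eight of ten or more of these steps. For this step too the sum came within the allowance: 62.2 kcal/mol, 0.1 kcal/mol from its barrier at B3LYP-D3(BJ)/def2-SVP; without the median added the miss is 0.4 kcal/mol; this step is one of the 241 steps counted.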